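`C[C:4](=[O:5])/[CH:9]=[CH:6]\[O:7][CH:2]=O>>C/[C:4]([O:5][CH:2]=O)=[CH:9]/[CH:6]=[O:7]`

`COc1ccc([C:2](=O)[O:7]/[CH:6]=[CH:9]\[C:4](C)=[O:5])cc1>>COc1ccc([C:2](=O)[O:5]/[C:4](C)=[CH:9]\[CH:6]=[O:7])cc1`

Taken from left to right as drawn, the one reaction is a 1,5-shift of an acyl group between the two oxygens of an enol ester of a 1,3-dicarbonyl compound and so is the other.

The same in both reactions: six labelled atoms, C2 plus the five-atom chain O5, C4, C9, C6, O7, with a methyl group on C4. On the left-hand side of the hydrogen member and of the 4-methoxyphenyl member alike stands an enol ester. C2 is attached to O7, O7 sits on C6, C6 is double-bonded to C9, and C4 is a ketone carbon with O5 as its carbonyl oxygen. The right-hand side is an enol ester too, with C2 attached to O5. There O5 sits on C4, C4 is double-bonded to C9, and C6 is an aldehyde carbon with O7 as its carbonyl oxygen.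

Bond by bond: O5-C2 is a new bond, and O7-C2 is lost. C4-C9 rises to a double bond and C6-O7 rises to a double bond. O5-C4 drops to a single bond and C9-C6 drops to a single bond.

The one group that is changed is the group on C2: a hydrogen atom in the hydrogen member, a 4-methoxyphenyl ring in the 4-methoxyphenyl member. On each side it stands directly on C2, an atom whose bonds change, next to O7 on the left-hand side and next to O5 on the right-hand side. The ring is attached to C2 through one ring carbon, and its methoxy group sits further off, on the ring carbon para to that one.

A difference of 1.0 kcal/mol or less is too close to call; above that, the lower reaction energy is the more negative or less positive one; structures are not part of the comparison: reactants and products are those of B3LYP-D3(BJ)/def2-SVP, and so are the harmonic frequencies; only the kind of energy changes; level and medium stay B3LYP-D3(BJ)/def2-SVP and the gas phase; a reaction energy is, for both members, the difference between the reactant and the product, each at its lowest located minimum, left-hand side subtracted from right-hand side; the conditions behind a free energy are an ideal gas at 1 atm for each molecule, and 298.15 K.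

The hydrogen member has a reaction energy of 2.7 kcal/mol in electronic energy, the 4-methoxyphenyl member one of 3.6 kcal/mol, 0.9 kcal/mol from each other: no lower member is named.

Taken in free energy, the reaction energy is 2.3 kcal/mol in the hydrogen member's case and 3.9 kcal/mol in the 4-methoxyphenyl member's; the difference comes to 1.6 kcal/mol, and the lower value belongs to the hydrogen member.

The 4-methoxyphenyl member's reaction energy less the hydrogen member's equals the energy of an exchange on paper, in which the 4-methoxyphenyl member's reaction runs forwards and the hydrogen member's backwards.

The step from electronic energy to free energy changes the reaction energy of the hydrogen member by -0.4 kcal/mol and that of the 4-methoxyphenyl member by +0.3 kcal/mol; the difference reads +0.9 kcal/mol in electronic energy and +1.6 kcal/mol in free energy and so changes by 0.7 kcal/mol.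

The count for this class covers 294 pairs built from 224 reactions: one reaction energy shifts by 0.4 kcal/mol and a pair's difference by 0.4 kcal/mol (median sizes); in eight pairs out of ten the difference changes by 0.8 kcal/mol at most; a lower member is named in electronic energy in 76 pairs; in free energy that member stays lower in 54, gives way in none, and the call is too close in 22; this pair was itself counted.

Looking ahead to the next pair of this class, estimate the difference in free energy by the one in electronic energy; eight times out of ten the two lie within 0.8 kcal/mol; the ranking is kept in 54 of 76 ranked pairs; in this class one reaction energy alone shifts no more than a difference changes: 0.4 kcal/mol against 0.4 kcal/mol in the median; the accuracy of the harmonic treatment is not what these counts test.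

Held against that rule, this pair's difference changes by 0.7 kcal/mol, within the rule's 0.8 kcal/mol; and a ranking is possible in free energy (the hydrogen member lower) but not in electronic energy.

How often such an estimate holds was counted on some computed cases of the class; for further cases it may hold less often.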